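Here is the step I have to think through: `O=c1o[cH:2][cH:3][cH:4][cH:7]1.Clc1cccc([CH:8]=[CH2:6])c1>>O=C1O[C@H:2]2[CH:3]=[CH:4][C@@H:7]1[CH2:6][C@H:8]2c1cccc(Cl)c1`. Two bonds have to be made, C7-C6 and C2-C8, and as drawn none has to break. C7 sits on the pyrone next to the carbonyl carbon. C2 sits next to the ring oxygen. On the alkene, C6 is the methylene end and C8 carries the chlorophenyl ring. So the methylene end joins C7 and the substituted end joins C2. The drawn bonds around them change as well. C6-C8 drops to a single bond. C7-C4 and C3-C2 each drop to a single bond. C4-C3 rises to a double bond. The ring oxygen and the carbonyl carbon stay in the product as a bridge.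

As drawn, from left to right, this step is a Diels-Alder reaction of a 2-pyrone with an alkene.

Now for what is open. How high is the barrier of this one saddle point? What happens to that number when I change the kind of energy? What happens when I change the level on the same geometries?

I need a convention before I write any number down. What follows is electronic energy at ωB97M-V/def2-TZVP on geometries from B3LYP-D3(BJ)/def2-SVP in the gas phase wherever nothing else is named, with each barrier counted from the separated molecules. My reference number is a barrier of 19.4 kcal/mol in electronic energy above the separated molecules at ωB97M-V/def2-TZVP//B3LYP-D3(BJ)/def2-SVP in the gas phase.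

Now I walk through the kinds of energy, one at a time, for the same saddle point. Zero-point energy comes in, and I write a barrier of 20.9 kcal/mol in electronic energy with zero-point energy above the separated molecules at ωB97M-V/def2-TZVP//B3LYP-D3(BJ)/def2-SVP in the gas phase. The enthalpy of activation is the heat content of the saddle point minus that of the separated molecules, with the vibrational and thermal terms included at constant pressure. For this step I note a barrier of 20.2 kcal/mol in enthalpy above the separated molecules at ωB97M-V/def2-TZVP//B3LYP-D3(BJ)/def2-SVP in the gas phase. The calculation places this step at a barrier of 34.9 kcal/mol in free energy (harmonic, 1 atm) above the separated molecules at ωB97M-V/def2-TZVP//B3LYP-D3(BJ)/def2-SVP in the gas phase. Treating the low modes differently gives a barrier of 35.5 kcal/mol in free energy (low modes after Grimme, 1 atm) above the separated molecules at ωB97M-V/def2-TZVP//B3LYP-D3(BJ)/def2-SVP in the gas phase. I go back to the harmonic treatment and change the standard state, which gives a barrier of 33.0 kcal/mol in free energy (harmonic, 1 M) above the separated molecules at ωB97M-V/def2-TZVP//B3LYP-D3(BJ)/def2-SVP in the gas phase. Both changes at once give a barrier of 33.6 kcal/mol in free energy (low modes after Grimme, 1 M) above the separated molecules at ωB97M-V/def2-TZVP//B3LYP-D3(BJ)/def2-SVP in the gas phase.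

Next I hold the geometries still and change only the level. On the geometries optimised at B3LYP-D3(BJ)/def2-SVP, the saddle point's and those of the minima on both sides, the barrier in electronic energy above the separated molecules in the gas phase comes to 15.1 kcal/mol at B3LYP-D3(BJ)/def2-SVP, 15.0 kcal/mol at PBE0-D3(BJ)/def2-TZVP, 22.0 kcal/mol at ωB97X-D/def2-TZVP and 19.4 kcal/mol at ωB97M-V/def2-TZVP. How does each compare with the geometry's own level? In electronic energy in the gas phase, the change from B3LYP-D3(BJ)/def2-SVP to PBE0-D3(BJ)/def2-TZVP//B3LYP-D3(BJ)/def2-SVP moves the barrier, counted from the separated molecules, by 0.1 kcal/mol, which counts as about the same. In electronic energy in the gas phase, the change from B3LYP-D3(BJ)/def2-SVP to ωB97X-D/def2-TZVP//B3LYP-D3(BJ)/def2-SVP raises the barrier, counted from the separated molecules, by 6.9 kcal/mol.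

Where does the step lead?

The path ends at a reaction energy of -21.2 kcal/mol in electronic energy between the minima at the two ends of the path at ωB97M-V/def2-TZVP//B3LYP-D3(BJ)/def2-SVP in the gas phase.

I also have a reaction energy of -13.4 kcal/mol in electronic energy between the minima at the two ends of the path at B3LYP-D3(BJ)/def2-SVP in the gas phase.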